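A: Start at the reactant end of the path, with `COc1ccccc1[SiH2:9][C:6](C)=[O:5]`. The silicon atom, Si9, carries two hydrogens and a benzene ring, and that ring has a methoxy group on the carbon next to the one that holds Si9. The fourth bond of Si9 goes to C6. C6 carries a methyl group and a double bond to O5, so this carbonyl carbon is attached straight to silicon.

B: And where does it go?

A: Written out with labels on the reacting atoms, the step is `COc1ccccc1[SiH2:9][C:6](C)=[O:5]>>COc1ccccc1[SiH2:9][O:5][C:6]C`.

A: As drawn, from left to right, this step is a 1,2-shift of silicon from carbon to oxygen in an acylsilane.

B: Spell out the bonds for me.

A: Si9-O5 forms and Si9-C6 breaks. C6-O5 drops to a single bond. On the right-hand side of the drawing, C6 holds only the methyl carbon and O5, and Si9 is attached to O5.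

B: So three atoms carry the change: Si9, C6 and O5. O5 takes up the silicon and C6 gives it away. The methyl group, the ring and the methoxy group stay as they are in the drawing. Give me the conventions, and then we walk along the path.

A: What follows is electronic energy at B3LYP-D3(BJ)/def2-SVP in the gas phase wherever nothing else is named, with each barrier counted from the minimum at the reactant end of the path. By bond order is meant the Wiberg bond order in the IAO basis. The path runs in one stage.

B: Where does the transition state lie?

A: The transition state comes at 48% of the stretch of the path in which the bonds change.

B: And how far have the two bonds moved there, counted in bond order?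

A: The two forming and breaking bonds have made 57% of their change in bond order at the transition state, on average: by that measure (under 40% early, over 60% late) it is central; where it lies on the way, in per cent of the stretch, is another measure.

B: How high does that transition state stand?

A: The calculation has a barrier of 37.6 kcal/mol in electronic energy above the minimum at the reactant end of the path at B3LYP-D3(BJ)/def2-SVP in the gas phase. Beside it stands a barrier of 30.1 kcal/mol in electronic energy above the minimum at the reactant end of the path at ωB97M-V/def2-TZVP//B3LYP-D3(BJ)/def2-SVP in the gas phase.

B: Back to silicon. The two bonds in play at Si9 are Si9-O5 and Si9-C6. What lengths and bond orders do they have along the stretch?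

A: Keep your eye on Si9, with O5 on one side and C6 on the other: at 51% of the stretch of the path in which the bonds change the electronic energy at B3LYP-D3(BJ)/def2-SVP in the gas phase is 37.6 kcal/mol above the minimum at the reactant end of the path, with Si9-O5 at 1.82 Å (bond order 0.46), Si9-C6 at 2.08 Å (0.43).

B: Further on, where do Si9-C6 and Si9-O5 stand?

A: Stay with the same two bonds: at 99% of that stretch the energy is 33.9 kcal/mol, with Si9-O5 at 1.75 Å (bond order 0.64), Si9-C6 at 2.45 Å (0.11). The step as drawn comes with a 33.2 kcal/mol reaction energy in electronic energy between the minima at the two ends of the path at B3LYP-D3(BJ)/def2-SVP in the gas phase.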